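A: How high is the barrier for this step, and how much does the number depend on the level of theory?

B: Let us start with the structures, before any energy: `C[C:4]1=[C:2](C)[C@H:6](Oc2ccccc2)[C:9]1=O>>C[C:4](/[C:2](C)=[CH:6]/Oc1ccccc1)=[C:9]=O`. On the left stands a four-membered carbon ring. C4 and C2 each carry a methyl group, and they share the double bond of the ring. C2 is also joined to C6, which carries the phenoxy group and one hydrogen. C6 is joined to C9, the carbonyl carbon, and C9 closes the ring by its bond to C4.

Now read across the arrow. C9-C6 breaks, and the ring is gone. C9-C4 rises to a double bond. C2-C6 rises to a double bond. C4-C2 drops to a single bond. The step drawn here, read from left to right, is an electrocyclic ring opening of a cyclobutenone to a vinylketene.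

The saddle point of this step and the minima on both sides were optimised at B3LYP-D3(BJ)/def2-SVP. The levels B3LYP-D3(BJ)/def2-TZVP and M06-2X/6-311+G(d,p) are single points on those geometries. That leaves three questions. How high is the barrier at each level? What energy separates the two sides of the arrow at each level? And how far does each barrier differ from the one at the geometry's own level?

What follows is electronic energy at B3LYP-D3(BJ)/def2-SVP in the gas phase wherever nothing else is named, with each barrier counted from the reactant at its lowest located minimum. For the breaking of C9-C6, the calculation finds a 24.8 kcal/mol barrier in electronic energy above the reactant at its lowest located minimum at B3LYP-D3(BJ)/def2-SVP in the gas phase. The single point with another basis set comes to a 23.6 kcal/mol barrier in electronic energy above the reactant at its lowest located minimum at B3LYP-D3(BJ)/def2-TZVP//B3LYP-D3(BJ)/def2-SVP in the gas phase. The single point with another functional and another basis set comes to a 27.3 kcal/mol barrier in electronic energy above the reactant at its lowest located minimum at M06-2X/6-311+G(d,p)//B3LYP-D3(BJ)/def2-SVP in the gas phase.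

Turn now to the two ends of the step. The geometry's own level yields a reaction energy of 2.4 kcal/mol in electronic energy between the separate, relaxed molecules of the two sides at B3LYP-D3(BJ)/def2-SVP in the gas phase. With another basis set, the step has a reaction energy of 0.4 kcal/mol in electronic energy between the separate, relaxed molecules of the two sides at B3LYP-D3(BJ)/def2-TZVP//B3LYP-D3(BJ)/def2-SVP in the gas phase. With another functional and another basis set, it has a reaction energy of 2.7 kcal/mol in electronic energy between the separate, relaxed molecules of the two sides at M06-2X/6-311+G(d,p)//B3LYP-D3(BJ)/def2-SVP in the gas phase.

Last come the differences in the barrier from the geometry's own level, in the same order of levels. In electronic energy in the gas phase, the change from B3LYP-D3(BJ)/def2-SVP to B3LYP-D3(BJ)/def2-TZVP//B3LYP-D3(BJ)/def2-SVP lowers the barrier, counted from the reactant at its lowest located minimum, by 1.2 kcal/mol. For the remaining level, in electronic energy in the gas phase, the change from B3LYP-D3(BJ)/def2-SVP to M06-2X/6-311+G(d,p)//B3LYP-D3(BJ)/def2-SVP raises the barrier, counted from the reactant at its lowest located minimum, by 2.5 kcal/mol.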